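From `C/[N:2]=[C:7](\C(F)(F)F)[O:5][c:1]1ccc(-c2ccoc2)cc1>>C[N:2]([C:7](C(F)(F)F)=[O:5])[c:1]1ccc(-c2ccoc2)cc1` you read the bonds that have to be made and broken: C1-N2 forms and C1-O5 breaks. As drawn, from left to right, this step is a Chapman rearrangement. What is the reactant? It is an aryl imidate, a neutral molecule with no formal charge on any atom. O5 links two carbons: C1, which belongs to a six-membered benzene ring, and C7. C7 carries a trifluoromethyl group and is double-bonded to N2. And N2? In the reactant it has two neighbours, C7 and a methyl carbon. What else stands on the benzene ring? At the carbon para to C1 you find a furan, a five-membered ring with one oxygen, attached through a carbon beta to that oxygen. What does C1 itself look like? It bears no hydrogen, and each of its two ring neighbours bears one. Now the product: what have you got there? It is an amide. N2 has three carbon neighbours: the methyl carbon, C7 and C1 of the benzene ring. O5 has one neighbour, C7, and stands as the carbonyl oxygen beside the trifluoromethyl group. What happens between N2, C7 and O5? O5-C7 rises to a double bond, and C7-N2 drops to a single bond.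

Every structure stays as optimised in the gas phase; a solvent model changes the energy alone; one level serves throughout, B3LYP-D3(BJ)/def2-SVP, and the energies are electronic; each barrier stands above the reactant at its lowest located minimum. This step has a barrier of 43.9 kcal/mol in the gas phase and one of 42.8 kcal/mol in a conductor-like polarizable continuum model of toluene, and the shift is -1.1 kcal/mol. With 151 steps of this class counted, eight of ten shifts lie from -1.9 kcal/mol to -0.6 kcal/mol, around a median of -1.1 kcal/mol; this step is one of the counted; it lies within that span. Where a further step of this class comes in, take 1.1 kcal/mol off the value in the gas phase, and the result estimates that step's barrier in the conductor-like model of toluene, plus or minus 0.8 kcal/mol, the span's greatest distance from the median; the margin is on the shift alone, not on how true the continuum model is; with 0.8 kcal/mol of margin on 1.1 kcal/mol, eight cases of ten share the sign of the shift, while its size runs from -1.9 kcal/mol to -0.6 kcal/mol. For the step at hand, 43.9 kcal/mol less 1.1 kcal/mol gives 42.8 kcal/mol, the very value computed in the conductor-like model of toluene, to the tenth; with nothing taken off the gap would be 1.1 kcal/mol.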